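Consider the fragmentation `C[NH:9][CH:7](C)[CH2:4][CH:8]=O>>C[CH:7]=[CH2:4].C[NH:9][CH:8]=O`, in which one molecule gives propene and a formamide. How high is the barrier, and which of N9-C8 and C4-C8 is further along at the transition state? Energies are given in electronic energy at B3LYP-D3/TZVP in the gas phase, unless something else is named, and a barrier is counted from the reactant as the data set optimised it on its own. The energies are the RGD1 data set's own, at B3LYP-D3/TZVP; the set assigned the saddle point to this reaction with a trained classifier and reports no path followed from it at a DFT level; bond orders and charges are ours, at B3LYP-D3(BJ)/def2-SVP on the data set's geometries.

Which atoms are bonded in the reactant? The carbon C7 carries a methyl group, the nitrogen N9 and the methylene carbon C4. C4 in turn carries the aldehyde carbon C8. N9 bears a methyl group and a hydrogen atom.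

Which bonds change? In the products, N9 sits on C8, and C7 and C4 are the two ends of an alkene. So N9-C8 forms. C4-C8 breaks, and C7-N9 breaks. C7-C4 rises to a double bond. No hydrogen atom changes its place.

What kind of transition state does that ask for? The four reacting atoms N9, C7, C4 and C8 are linked in a chain in the reactant, and the new bond joins the two outer members of that chain. The reacting atoms therefore form a ring of four atoms at the saddle point.

How does that ring look? The calculation gives 1.55 Å for N9-C8 and 1.87 Å for C4-C8 and 2.03 Å for C7-N9 at the transition state.

How far has each bond come? Charges are IAO charges and bond orders are Wiberg bond orders in the IAO basis, at B3LYP-D3(BJ)/def2-SVP on the data set's geometries. For the new bond the calculation gives an N9-C8 bond order of 0.82 at the transition state, and for the carbon-carbon bond that breaks a C4-C8 bond order of 0.53. As shares of the whole change, N9-C8 stands at 66% of its change in bond order, and C4-C8 stands at 46% of its change in bond order. On the question that was put: at the transition state, N9-C8 is further along than C4-C8.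

And the other bond that breaks? The calculation finds that C7-N9 stands at 60% of its change in bond order at the transition state. For the bond that becomes the alkene it gives a C7-C4 bond order of 1.28.

Where does the saddle point lie between the two sides? The calculation finds that on average the three forming and breaking bonds stand at 57% of their change in bond order, and the saddle point is central.

How high is the climb? The calculation gives a 54.6 kcal/mol barrier in electronic energy at B3LYP-D3/TZVP in the gas phase (above the reactant as the data set optimised it on its own).

How do the two sides compare in energy? The calculation gives a reaction energy of 0.9 kcal/mol in electronic energy at B3LYP-D3/TZVP in the gas phase (between the molecules of the two sides, each as the data set optimised it on its own).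

What does the way back cost? For the addition of the formamide to propene the calculation gives a 53.7 kcal/mol reverse barrier in electronic energy at B3LYP-D3/TZVP in the gas phase (above the separate products, each as the data set optimised it on its own).

The answer: a barrier of 54.6 kcal/mol in electronic energy at B3LYP-D3/TZVP in the gas phase (above the reactant as the data set optimised it on its own); N9-C8 further along than C4-C8 at the transition state.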